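Start with what sits at the reacting atoms, as drawn: `[N-:8]=[N+:4]=[O:2].CC[C:6](C)=[CH2:1]>>CC[C@:6]1(C)[O:2][N:4]=[N:8][CH2:1]1`. As drawn, from left to right, this step is a 1,3-dipolar cycloaddition of nitrous oxide to an alkene. Nitrous oxide is a chain of three atoms, N8, N4 and O2, with no substituent on any of them: N8 at one end carries the formal negative charge, N4 in the middle carries the formal positive charge, and O2 at the other end is a bare oxygen double-bonded to N4. The alkene has its double bond between C1 and C6. C1 is a methylene end with two hydrogens; C6 carries one methyl and one ethyl group. Two bonds form: O2-C6 joins the oxygen end to the carbon with the alkyl groups, and N8-C1 joins the nitrogen end to the methylene. C6-C1 drops to a single bond, and O2-N4 drops to a single bond. The product is a neutral ring of five atoms, and C6 now bears O2, C1, the methyl and the ethyl group. Harmonic frequencies, geometries and energies all come from B3LYP-D3(BJ)/def2-SVP; ideal gases, 1 atm each, 298.15 K; both barriers are heights above the separated molecules; throughout this class two molecules meet at the saddle point. Three terms lead from the electronic barrier to the free energy of activation: zero-point energy, thermal enthalpy, and minus the temperature times the entropy, each as a change. The electronic barrier of this step, 22.1 kcal/mol, becomes 33.7 kcal/mol in free energy: the correction amounts to +11.6 kcal/mol. Taken alone the entropy term amounts to +11.4 kcal/mol; joining two freely moving molecules into one unit at the saddle point trades translation and rotation for vibration. Four in five corrections among 284 counted steps of this class fall between +11.7 kcal/mol and +12.7 kcal/mol; the median is +12.1 kcal/mol; the step told here lies under that range. With 12.1 kcal/mol added, the electronic barrier met the barrier in free energy within 0.6 kcal/mol in at least four of five counted steps; the same serves for a further step of the class. Tried on this step: 22.1 kcal/mol and 12.1 kcal/mol add up to 34.2 kcal/mol; the calculation gives 33.7 kcal/mol: 0.5 kcal/mol off, inside the margin; the margin is the greater distance from the median to an end of the range, so a step past the end nearer the median may still fall inside it.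

How often such an estimate holds was counted on some computed cases of the class; for further cases it may hold less often.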